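`C[C:6](C)=[N:7][NH:9][CH3:3]`

On N9 sit a methyl group, C3, and one hydrogen; N9 is bonded to N7, N7 carries the double bond to C6, and C6 bears two methyl groups of its own: `C[C:6](C)=[N:7][NH:9][CH3:3]>>C[C:6](C)=[N+:7]([NH-:9])[CH3:3]`. The class of this step gathers steps that start from one molecule, drawn from two public data sets and recomputed at one level, in each of which, as here, a carbon-nitrogen bond forms and a carbon-nitrogen bond breaks. For the class it counts which bonds change and which of them share an atom, nothing else in the molecule; no member has more than 9 non-hydrogen atoms. The reactant is a neutral hydrazone, an open chain of six non-hydrogen atoms with no ring and no formal charge anywhere. The two nitrogens are neighbours, joined by a single bond. N9 has three neighbours as drawn, counting its hydrogen, and N7 has two, N9 and C6. The two methyl groups on C6 are alike in the drawing, and neither of them reacts. The reacting methyl group is C3, whose carbon carries three hydrogens and, in the reactant, one bond to nitrogen. That carbon is the atom shared by the two bonds that are exchanged: C3-N9 breaks and C3-N7 forms. The carbon therefore changes partner between two adjacent nitrogens, and three atoms take part in the exchange: C3, N7 and N9. The product is a single molecule again, an isomer of the reactant, and what is new in it is C3-N7. N7 now has three neighbours and bears a formal positive charge, while N9 has two neighbours and bears a formal negative charge, so the opposite charges stand on adjacent atoms and the molecule as a whole stays neutral. Both barriers count from the minimum at the reactant end of the path, at B3LYP-D3(BJ)/def2-SVP, with geometries and harmonic frequencies of that level, as an ideal gas at 298.15 K and 1 atm; in this class one molecule passes through the saddle point. Zero-point energy, thermal enthalpy and entropy all change on the way up; the first two changes, and minus the temperature times the third, make the electronic barrier a free energy of activation. A correction of -2.5 kcal/mol leads from this step's barrier of 87.7 kcal/mol in electronic energy to 85.2 kcal/mol in free energy. In the 49 steps counted for this class the median correction is -1.8 kcal/mol, four in five from -3.2 kcal/mol to -1.0 kcal/mol; this step's correction lies inside that range. With 1.8 kcal/mol taken off, the electronic barrier met the barrier in free energy within 1.4 kcal/mol in at least four of five counted steps; the same serves for a further step of the class. On this step the rule predicts 85.9 kcal/mol, the calculation finds 85.2 kcal/mol, 0.7 kcal/mol away, inside the margin.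

How often such an estimate holds was counted on some computed cases of the class; for further cases it may hold less often.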